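Where between reactant and product does the transition state of this step lie? The step as drawn is `COCC1CC[C:1](=[O+:3][O-:2])CC1>>COCC1CC[C:1]2(CC1)[O:3][O:2]2`. The step drawn here, read from left to right, is a closure of a carbonyl oxide to a dioxirane. The reactant is built on a six-membered carbon ring, and the methoxymethyl group stands on the ring carbon opposite C1. C1 carries no other substituent: it is bonded to its two ring neighbours and, by a double bond, to O3. O3 bears a formal positive charge and is bonded to O2, which bears a formal negative charge. The product holds a three-membered ring with two oxygens, and the six-membered ring stays. C1 is the atom that the two rings share. As drawn, C1-O2 forms and C1-O3 drops to a single bond.

Three questions are open. How long is the new bond at the saddle point, how far have the two carbon-oxygen bonds changed there, and how does charge shift on the atoms joined in the step? Here, by bond order is meant the Wiberg bond order in the IAO basis, by charge the IAO charge, at B3LYP-D3(BJ)/def2-SVP. The optimised saddle point has C1-O2 at 2.04 Å at the transition state, and the closed ring has C1-O2 at 1.39 Å at the product end of the path. The saddle point also carries a bond order of 0.32 for C1-O2 at the transition state and a bond order of 1.35 for C1-O3. On the scale from reactant to product, C1-O2 stands at 6% of its change in bond order. For the atom under attack, the calculation has a charge of 0.30 e on C1 at the reactant end of the path and a charge of 0.43 e on C1 at the transition state. For the closing oxygen, it has a charge of -0.48 e on O2 at the reactant end of the path and a charge of -0.46 e on O2 at the transition state. This answers the opening question: the transition state is early. Along the path, the path runs in one stage.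

What remains is the energy of the step. In this text, unless the sentence names something else, read every energy as electronic energy at ωB97M-V/def2-TZVP on geometries from B3LYP-D3(BJ)/def2-SVP in the gas phase and every barrier as measured from the reactant at its lowest located minimum. The climb to the saddle point comes out as a barrier of 21.6 kcal/mol above the reactant at its lowest located minimum, in electronic energy at ωB97M-V/def2-TZVP//B3LYP-D3(BJ)/def2-SVP in the gas phase. The step ends with a -25.4 kcal/mol reaction energy between the reactant and the product, each at its lowest located minimum, in electronic energy at ωB97M-V/def2-TZVP//B3LYP-D3(BJ)/def2-SVP in the gas phase.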